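`O=C[c:4]1nc[cH:2][n:3][n:5]1.COC(C[C:1]#[CH:8])OC`

The bonds C4-C8 and C2-C1 have to form and the bonds C4-N5 and N3-C2 have to break in `O=C[c:4]1nc[cH:2][n:3][n:5]1.COC(C[C:1]#[CH:8])OC>>COC(C[c:1]1[cH:2]cn[c:4](C=O)[cH:8]1)OC.[N:3]#[N:5]`. The six-membered ring of `O=C[c:4]1nc[cH:2][n:3][n:5]1` gives up N3 and N5 as `N#N`, and the alkyne `[CH:8]#[C:1]CC(OC)OC` brings C1 and C8 into a new six-membered ring, which keeps the aldehyde group on C4 and carries the side chain with its two methoxy groups on C1. What has to be known before anyone quotes a barrier for this step? Which kind of energy is meant, and from which starting point is it counted? Does one saddle point answer to one number, or to several?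

The step drawn here, read from left to right, is a Diels-Alder reaction of a triazine or pyridazine with an alkyne in which dinitrogen leaves in the same kinetic step. From the saddle point the path followed at this level leads down to the aromatic ring and dinitrogen and passes the bicyclic adduct's geometry without stopping at a minimum.

A definite convention has to come before any number: what follows is electronic energy at ωB97M-V/def2-TZVP on geometries from B3LYP-D3(BJ)/def2-SVP in the gas phase, with each barrier counted from the separated molecules, wherever nothing else is named. The step faces a barrier of 21.5 kcal/mol at ωB97M-V/def2-TZVP//B3LYP-D3(BJ)/def2-SVP in the gas phase, in electronic energy, above the separated molecules. Is that bare figure enough? With the zero-point term in the count, the calculation has a barrier of 21.9 kcal/mol at ωB97M-V/def2-TZVP//B3LYP-D3(BJ)/def2-SVP in the gas phase, in electronic energy with zero-point energy, above the separated molecules. The enthalpy of activation is the heat taken up at constant pressure in going from the starting molecules to the saddle point. For that quantity the step shows a barrier of 21.5 kcal/mol at ωB97M-V/def2-TZVP//B3LYP-D3(BJ)/def2-SVP in the gas phase, in enthalpy, above the separated molecules. At B3LYP-D3(BJ)/def2-SVP in the gas phase, enthalpy in place of electronic energy moves the barrier, counted from the separated molecules, by 0.0 kcal/mol: the two values count as about the same.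

What does the free energy say? The harmonic treatment brings a barrier of 34.8 kcal/mol at ωB97M-V/def2-TZVP//B3LYP-D3(BJ)/def2-SVP in the gas phase, in free energy (harmonic, 1 atm), above the separated molecules. Are the low modes a worry? Handled after Grimme, they give a barrier of 35.9 kcal/mol at ωB97M-V/def2-TZVP//B3LYP-D3(BJ)/def2-SVP in the gas phase, in free energy (low modes after Grimme, 1 atm), above the separated molecules. Does the standard state matter as well? Referred to the molar standard state, the same treatment of the low modes gives a barrier of 34.0 kcal/mol at ωB97M-V/def2-TZVP//B3LYP-D3(BJ)/def2-SVP in the gas phase, in free energy (low modes after Grimme, 1 M), above the separated molecules. The harmonic treatment, on that standard state, comes to a barrier of 32.9 kcal/mol at ωB97M-V/def2-TZVP//B3LYP-D3(BJ)/def2-SVP in the gas phase, in free energy (harmonic, 1 M), above the separated molecules.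

All of these count from the separated molecules. Where else can the count begin? The two partners also form a complex, the minimum at the reactant end of the path. Counted from that complex, the step faces a barrier of 24.7 kcal/mol at ωB97M-V/def2-TZVP//B3LYP-D3(BJ)/def2-SVP in the gas phase, in electronic energy, above the complex of the two partners. The free-energy count from the same complex comes to a barrier of 26.2 kcal/mol at ωB97M-V/def2-TZVP//B3LYP-D3(BJ)/def2-SVP in the gas phase, in free energy (low modes after Grimme, 1 atm), above the complex of the two partners. How far apart do the two zeros lie? Counted from the complex of the two partners the barrier in electronic energy at B3LYP-D3(BJ)/def2-SVP in the gas phase is 5.6 kcal/mol higher than counted from the separated molecules. One caution: in a basis of this size each partner borrows the other's basis functions once the two are close, which lowers the complex and the transition state by a few kcal/mol against the separated molecules (basis-set superposition).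

Where does the step lead? The step has a -103.1 kcal/mol reaction energy at B3LYP-D3(BJ)/def2-SVP in the gas phase, in electronic energy, between the minima at the two ends of the path. The path ends in a -104.9 kcal/mol reaction energy at ωB97M-V/def2-TZVP//B3LYP-D3(BJ)/def2-SVP in the gas phase, in electronic energy, between the minima at the two ends of the path.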